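Notes to self on one step, from the drawing: `c1cc(ccc1)CCC[C@H:4]1CCC[C@H](N1C)c1ccccc1.O=C1c2ccccc2C([N:8]1[O:6])=O>>C(c1ccccc1)CC[C:4]1CCC[C@H](N1C)c1ccccc1.C1([N:8](C(c2ccccc21)=O)[OH:6])=O`. The substrate has a six-membered ring with one nitrogen in it, and that nitrogen carries a methyl group. C4 is a ring carbon bonded directly to that nitrogen; it carries H4 and a three-carbon chain ending in a phenyl ring. The other ring carbon on the nitrogen carries a phenyl group of its own. On the partner, O6 sits on N8 and has an unpaired electron as drawn. N8 stands between two carbonyl groups, both tied into a fused benzene ring.

In kind, the step is a hydrogen atom transfer to the phthalimide N-oxyl radical.

So H4-O6 forms and C4-H4 breaks. On the product side the substrate keeps its ring, its methyl group and both carbon substituents, while C4 has three bonds and an unpaired electron. O6 now carries the former H4. N8-O6 is drawn as a single bond on both sides.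

Open questions: how stretched is C4-H4 at the transition state, how close is O6 to H4 there, does N8-O6 take any part, how high does the barrier lie, and where does the step end?

For reference, the two outer pictures have a C4-H4 separation of 1.11 Å in the path's first minimum and H4-O6 at 1.00 Å at the path's product end. Between those pictures lies the saddle point, with 1.43 Å for H4-O6 and 1.21 Å for C4-H4 at the transition state.

Now N8-O6. The computed structures have an N8-O6 length of 1.25 Å at the reactant end of the path, N8-O6 at 1.31 Å in the transition structure and N8-O6 at 1.36 Å at the product end of the path.

On to the energies: barriers count from the complex of both partners, in gas-phase free energy (298 K and 1 atm, Grimme's treatment of low modes). Behind both energies and geometries stands OrbMol v2 (a neural network potential). The potential approximates ωB97M-V with def2-TZVPD. Electronic energies were corrected by a small network taught on like steps at the potential's target DFT level.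

How high does the barrier lie? The calculation yields a 7.9 kcal/mol barrier. The start is one located arrangement of the partners, in one conformer, which need not be the lowest.

And where does the step end? The products come out with a -0.4 kcal/mol reaction energy, from one end of the path to the other, the products lying together as one complex. The thermal terms come from the uncorrected potential.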